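`C#C/[CH:3]=[CH:8]/[CH:7]=[CH:5]\[CH:6]=[CH2:4]`

An ethynyl group sits on C3 and two hydrogens sit on C4, the two ends of the labelled chain in `C#C/[CH:3]=[CH:8]/[CH:7]=[CH:5]\[CH:6]=[CH2:4]>>C#C[C@H:3]1[CH:8]=[CH:7][CH:5]=[CH:6][CH2:4]1`. The step drawn here, read from left to right, is a 6 pi electrocyclic ring closure.

What is the reactant? Its labelled chain runs C3, C8, C7, C5, C6, C4, with three double bonds, C3-C8, C7-C5 and C6-C4, alternating with two single bonds, C8-C7 and C5-C6. The ethynyl group is attached to C3 by a single bond, and its triple bond extends the run of multiple bonds beyond the chain. C3, C8, C7, C5 and C6 each carry one hydrogen. The double bond C7-C5 is drawn cis, with C8 and C6 on the same side of it. The double bond C3-C8 is drawn trans, with the ethynyl group and C7 on opposite sides.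

Which bonds change? One new bond appears: C3-C4 forms and joins the two chain ends. C3-C8 drops to a single bond, C7-C5 drops to a single bond, and C6-C4 drops to a single bond. C8-C7 rises to a double bond, and C5-C6 rises to a double bond. No bond breaks, and the ethynyl triple bond is drawn the same on both sides.

What is new in the product, `C#C[C@H:3]1[CH:8]=[CH:7][CH:5]=[CH:6][CH2:4]1`? It has a six-membered carbon ring holding two double bonds. C3 now bears one hydrogen, the ethynyl group and two ring bonds, and it is a stereocentre, drawn as a single configuration. C4 is now a ring methylene.

Gas phase, electronic energies, barriers from the reactant at its lowest located minimum; the geometries come from B3LYP-D3(BJ)/def2-SVP. +0.7 kcal/mol: by so much this step's barrier moves from B3LYP-D3(BJ)/def2-SVP, 29.4 kcal/mol, to B3LYP-D3(BJ)/def2-TZVP, 30.1 kcal/mol. That move has a median of +0.6 kcal/mol in its class (171 steps computed alike) and runs from +0.1 kcal/mol to +1.0 kcal/mol in eight of ten: this step lies inside that span. What to allow for on a next step of this class computed alike: 0.5 kcal/mol around the barrier at B3LYP-D3(BJ)/def2-SVP with the class's median added, as in eight of ten or more of these steps. For this step too the sum came within the allowance: 30.0 kcal/mol, 0.1 kcal/mol from its barrier at B3LYP-D3(BJ)/def2-TZVP.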